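What does "the barrier" mean for the step `CC[c:9]1[n:8][n:7][cH:6][n:11][n:10]1.C[C:1]#[CH:2]>>CC[C@@:9]12[N:8]=[N:7][C@@H:6]([N:11]=[N:10]1)[CH:2]=[C:1]2C`, and which numbers can stand under that name for one saddle point?

Two bonds have to be made, C9-C1 and C6-C2, and no bond in the drawing has to be broken outright. The azine `CC[c:9]1[n:8][n:7][cH:6][n:11][n:10]1` is a six-membered ring with four nitrogen atoms. An ethyl group is attached to C9, and a methyl group to C1. In the product, C1 and C2 bridge C9 and C6. N10-N11 rises to a double bond, and so does N8-N7, while the triple bond C1-C2 becomes a double bond. The step drawn here, read from left to right, is a Diels-Alder reaction of an azine with an alkyne.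

How high is the climb from the separated molecules to the saddle point? Does that height stay the same when another kind of energy is counted? And what happens when the same geometries are taken to other levels?

A convention is needed before any number: here the level is ωB97M-V/def2-TZVP//B3LYP-D3(BJ)/def2-SVP in the gas phase, energies are told in electronic energy and a barrier is measured from the separated molecules, save where something else is named. The calculation finds a 19.3 kcal/mol barrier at ωB97M-V/def2-TZVP//B3LYP-D3(BJ)/def2-SVP in the gas phase, in electronic energy, above the separated molecules.

The kind of energy comes next, starting from this bare electronic value. Zero-point energy is the vibrational energy that molecules keep even in their lowest state. With that term counted, the step has a 20.7 kcal/mol barrier at ωB97M-V/def2-TZVP//B3LYP-D3(BJ)/def2-SVP in the gas phase, in electronic energy with zero-point energy, above the separated molecules. Enthalpy brings a 19.7 kcal/mol barrier at ωB97M-V/def2-TZVP//B3LYP-D3(BJ)/def2-SVP in the gas phase, in enthalpy, above the separated molecules. Harmonic free energy comes out as a 33.6 kcal/mol barrier at ωB97M-V/def2-TZVP//B3LYP-D3(BJ)/def2-SVP in the gas phase, in free energy (harmonic, 1 atm), above the separated molecules. Giving the low modes their own treatment leads to a 33.2 kcal/mol barrier at ωB97M-V/def2-TZVP//B3LYP-D3(BJ)/def2-SVP in the gas phase, in free energy (low modes after Grimme, 1 atm), above the separated molecules. The other standard state brings a 31.7 kcal/mol barrier at ωB97M-V/def2-TZVP//B3LYP-D3(BJ)/def2-SVP in the gas phase, in free energy (harmonic, 1 M), above the separated molecules. With the low modes treated apart, that standard state brings a 31.3 kcal/mol barrier at ωB97M-V/def2-TZVP//B3LYP-D3(BJ)/def2-SVP in the gas phase, in free energy (low modes after Grimme, 1 M), above the separated molecules.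

Now the energy stays electronic and the structures stay fixed, and only the level changes. Side by side, one set of structures, the saddle point and the minima on both sides as optimised at B3LYP-D3(BJ)/def2-SVP, gives a barrier in electronic energy above the separated molecules in the gas phase of 14.7 kcal/mol at B3LYP-D3(BJ)/def2-SVP, 21.8 kcal/mol at B3LYP/6-31G(d), 11.9 kcal/mol at PBE0-D3(BJ)/def2-SVP, 14.3 kcal/mol at PBE0-D3(BJ)/def2-TZVP and 19.3 kcal/mol at ωB97M-V/def2-TZVP. Against the level that supplied the geometries, going from B3LYP-D3(BJ)/def2-SVP to B3LYP/6-31G(d)//B3LYP-D3(BJ)/def2-SVP, in electronic energy in the gas phase, raises the barrier, counted from the separated molecules, by 7.1 kcal/mol. The second comparison runs the other way: going from B3LYP-D3(BJ)/def2-SVP to PBE0-D3(BJ)/def2-SVP//B3LYP-D3(BJ)/def2-SVP, in electronic energy in the gas phase, lowers the barrier, counted from the separated molecules, by 2.8 kcal/mol. For the third comparison, going from B3LYP-D3(BJ)/def2-SVP to PBE0-D3(BJ)/def2-TZVP//B3LYP-D3(BJ)/def2-SVP, in electronic energy in the gas phase, moves the barrier, counted from the separated molecules, by 0.4 kcal/mol: the two values count as about the same.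

The step has a reaction energy of -32.5 kcal/mol at B3LYP-D3(BJ)/def2-SVP in the gas phase, in electronic energy, between the minima at the two ends of the path. It also has a reaction energy of -33.8 kcal/mol at ωB97M-V/def2-TZVP//B3LYP-D3(BJ)/def2-SVP in the gas phase, in electronic energy, between the minima at the two ends of the path.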